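What could the forecaster see, and what not? It saw the drawn structures, the list of bonds that change, the method and the medium. It saw no energy and no geometry. I start from the same place.

The reactant is `[H]/[N:8]=[C:4](/[C:7](C)=[CH:6]\C)[N:1](N)N`. N1 carries two amino groups and sits on C4. C4 is double-bonded to N8 and single-bonded to C7. C7 is double-bonded to C6. Each of C6 and C7 carries a methyl group. The product is `C[C:7](=[C:4]=[NH:8])[CH:6](C)[N:1](N)N`. Now N1 sits on C6. I commit to the bookkeeping. N1-C4 breaks. N1-C6 forms. C7-C6 drops to a single bond. C4-C7 rises to a double bond. N1 walks from one end of the three-carbon unit to the other. The reacting atoms N1, C4, C7 and C6 form a ring of four atoms at the transition state.

Now the reasoning of the forecaster. The forecaster pictured N1 bridging C4 and C6, partly bonded to both. It reasoned that a shift of this kind across three atoms should be electronically costly. The forecaster thought that the lone pairs on N1 and N8 could soften that cost. It expected that N1 would have to pull away from C4 considerably before bonding to C6 could develop. It also expected that the carbon fragment would have to twist to let N1 reach across. The forecaster concluded that the climb should be large. The forecaster judged that the cumulated product should lie above the reactant, so the saddle point should come late. It argued that the two amino groups on N1 should weaken the link to C4. The breaking bond was expected to stretch readily, and the forming contact was expected to be already fairly close.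

On to the calculation. Geometry comes before energy. For the new contact, the optimised saddle point shows N1-C6 at 1.93 Å at the transition state. The forecast of 2.10 Å for N1-C6 came out 0.17 Å too long. Next, the old bond. At the start of the path I find N1-C4 at 1.40 Å at the reactant end of the path. At the top the structure has N1-C4 at 1.55 Å at the transition state. On this distance, the forecast of 2.05 Å for N1-C4 came out 0.50 Å too long.

How does the molecule move at that point? The saddle point has a single imaginary frequency of 506i cm-1. Within that mode, N1-C6 makes up 98% of the stretching of the two forming and breaking bonds in the imaginary mode.

Now the height. One convention to fix: barriers are counted from the minimum at the reactant end of the path; unless something else is named they are given in electronic energy, in the gas phase, at M06-2X/def2-TZVP//B3LYP-D3(BJ)/def2-SVP. The climb comes out as a barrier in electronic energy above the minimum at the reactant end of the path at M06-2X/def2-TZVP//B3LYP-D3(BJ)/def2-SVP in the gas phase that comes to 58.2 kcal/mol. As to the height, the blind forecast of 45.0 kcal/mol for the barrier in electronic energy above the minimum at the reactant end of the path at M06-2X/def2-TZVP//B3LYP-D3(BJ)/def2-SVP in the gas phase came out 13.2 kcal/mol too low.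

How far along are the bonds? Another convention: bond orders are Wiberg bond orders in the IAO basis and charges are IAO charges, at B3LYP-D3(BJ)/def2-SVP. By that measure, N1-C6 has made 53% of its change in bond order at the transition state, and N1-C4 has made 26% of its change in bond order. The forming bond leads, so the forecast that N1 would pull well away from C4 before bonding to C6 could develop does not hold. As a single figure, the two forming and breaking bonds have made 40% of their change in bond order on average. Where the saddle point lies on the path is the remaining question: the blind forecast that the transition state would be late does not hold: this is an early transition state.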